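Notes to self. Bonds to make and break in `F[B-:3](F)([CH2:6][CH:9]=[CH2:2])[N+:1](Cc1ccncc1)=[CH2:4]>>F[B:3](F)[N:1](Cc1ccncc1)[CH2:4][CH2:2][CH:9]=[CH2:6]`: C2-C4 has to form and C6-B3 has to break. The step drawn here, read from left to right, is a transfer of the allyl group from boron to the imine carbon within the adduct of an allylborane with an imine, over a ring of six, giving an aminoborane.

Start with the reactant, `[CH2:2]=[CH:9][CH2:6][B-:3](F)(F)[N+:1](=[CH2:4])Cc1ccncc1`. B3 is a four-coordinate boron with a formal minus charge, and its neighbours are two fluorines, N1 and C6 of the allyl chain. That chain runs C6, C9, C2, with a double bond between C9 and C2. C6 bears two hydrogens, C9 bears one, and C2 is a terminal methylene. N1 has the formal plus charge and three neighbours: B3, C4 through a double bond, and another methylene that leads to a pyridine ring, attached at the ring carbon opposite the ring nitrogen. C4 is also a terminal methylene, so the new bond joins two methylene ends.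

In the same step C9-C6 rises to a double bond, C2-C9 drops to a single bond, and N1-C4 drops to a single bond. At the saddle point the reacting atoms B3, N1, C4, C2, C9 and C6 make up a ring of six, a boat.

In the product, `[CH2:6]=[CH:9][CH2:2][CH2:4][N:1](Cc1ccncc1)[B:3](F)F`, C4 and C2 are two methylene links in a chain from N1 that ends in the terminal alkene of C9 and C6. B3 is three-coordinate, with two fluorines and N1 as its neighbours, and both B3 and N1 are formally neutral.

Both barriers are electronic energies in the gas phase, counted from the reactant at its lowest located minimum, on geometries from B3LYP-D3(BJ)/def2-SVP. +0.9 kcal/mol: by so much this step's barrier moves from M06-2X/def2-TZVP, 15.0 kcal/mol, to ωB97M-V/def2-TZVP, 15.9 kcal/mol. In its class the 192 steps computed alike have a median move of +0.9 kcal/mol; eight of ten are found in the span from +0.5 kcal/mol to +1.2 kcal/mol: this step lies inside that span. On a next step computed alike the M06-2X/def2-TZVP barrier and the class's median together estimate the barrier that ωB97M-V/def2-TZVP would give, allowance 0.4 kcal/mol: no fewer than eight of ten counted steps lay within the allowance. With nothing added this step's barriers at M06-2X/def2-TZVP and at ωB97M-V/def2-TZVP lie 0.9 kcal/mol apart; the median puts the sum at 15.9 kcal/mol, a distance of 0.0 kcal/mol: within the allowance. This step belongs to the 192 steps counted.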